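In `C[CH:4](C)[C:8](=O)[C@H:7](C)[CH:9]=O` the ketone carbon C8 carries an isopropyl group through that group's central carbon C4, which bears two methyl groups and a hydrogen. The other neighbour of C8 is C7, a stereocentre with a methyl group and a hydrogen. C7 is also bonded to C9, the carbon of an aldehyde group, and in this way two carbonyl groups flank C7. The step is drawn as `C[CH:4](C)[C:8](=O)[C@H:7](C)[CH:9]=O>>C[CH:7]=[C:8]=O.C[CH:4](C)[CH:9]=O`. Read from left to right, C4-C9 forms, C7-C9 and C4-C8 break, and C7-C8 rises to a double bond. C9 keeps its hydrogen and its oxygen and is the aldehyde carbon of `C[CH:4](C)[CH:9]=O`, where it is bonded to C4. C7 keeps its methyl group and its hydrogen, C8 keeps its oxygen, and these atoms make up `C[CH:7]=[C:8]=O`. The reacting atoms C4, C8, C7 and C9 form a ring of four atoms at the transition state.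

From these structures alone, a forecaster could reason as follows. The forecaster reasoned that a four-centre alkyl migration would lack the orbital relief of a wider array. The forecaster judged the isopropyl carbon a poor migrator because it could not bridge well. The forecaster thought the oxygen on C8 could accept electron density as C4 departed. It reasoned that the oxygen on C9 should make C9 electrophilic enough to receive C4. Even so, the forecaster expected a very high barrier. Two molecules would form, one of them a ketene, and the step should therefore be clearly uphill. The forecaster concluded that the transition state should be late and close to the fragmented geometry. For the sequence, the forecaster pictured the swing of the isopropyl group from C8 to C9 as the opening event. C7-C9 would break only afterward and release the ketene. C4-C8 should therefore change before C7-C9. The path should then have two stages, migration and then cleavage.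

Two conventions apply to all that comes next. Energies are given in electronic energy at B3LYP-D3(BJ)/def2-SVP in the gas phase, unless something else is named, and a barrier is counted from the minimum at the reactant end of the path. By bond order is meant the Wiberg bond order in the IAO basis.

The atom to watch on the climb is C4, with its distances to C8 and C9, and C7-C9 beside them. 24% into the stretch of the path in which the bonds change, the electronic energy at B3LYP-D3(BJ)/def2-SVP in the gas phase stands at 60.4 kcal/mol above the minimum at the reactant end of the path; C4-C9 is 2.28 Å long (bond order 0.11), C7-C9 is 1.56 Å long (0.89), C4-C8 is 2.05 Å long (0.64).

Where on the path does the transition state lie? The transition state lies at 52% of the stretch of the path in which the bonds change. And what do the changing bonds look like there? 52% into the stretch of the path in which the bonds change, the electronic energy at B3LYP-D3(BJ)/def2-SVP in the gas phase stands at 84.6 kcal/mol above the minimum at the reactant end of the path; C4-C9 is 1.96 Å long (bond order 0.53), C7-C9 is 1.66 Å long (0.71), C4-C8 is 2.40 Å long (0.20). The calculation gives a barrier in electronic energy above the minimum at the reactant end of the path at B3LYP-D3(BJ)/def2-SVP in the gas phase that comes to 84.6 kcal/mol. Beside it stands a barrier in electronic energy above the minimum at the reactant end of the path at ωB97M-V/def2-TZVP//B3LYP-D3(BJ)/def2-SVP in the gas phase that comes to 86.9 kcal/mol. On the height of this climb, the blind forecast of 62.0 kcal/mol for the barrier in electronic energy above the minimum at the reactant end of the path at B3LYP-D3(BJ)/def2-SVP in the gas phase lies 22.6 kcal/mol under the calculated value. As for the place of the saddle point on the path, the blind forecast that the transition state would be late does not hold: judged by how far the bond changes have come, the transition state is central. Comparing the bonds at this geometry, C4-C9 is further along than C7-C9 at the transition state, and at the transition state, C7-C9 is less advanced than C4-C8.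

Do the bonds change together or one after the other? C4-C8 reaches half of its change at 35% of the stretch of the path in which the bonds change, C4-C9 reaches half of its change at 50% of that stretch, and C7-C9 reaches half of its change at 66% of that stretch. Along the path C7-C9 lags behind C4-C9. The blind forecast that C4-C8 would change before C7-C9 along the path holds: along the path C7-C9 lags behind C4-C8. The forecast that the path would run in two stages does not hold: along the path the bonds change in one stage.

Toward the product side, the bond to keep in view is C7-C9. 99% into the stretch of the path in which the bonds change, the electronic energy at B3LYP-D3(BJ)/def2-SVP in the gas phase stands at 43.3 kcal/mol above the minimum at the reactant end of the path; C4-C9 is 1.56 Å long (bond order 0.95), C7-C9 is 2.31 Å long (0.12), C4-C8 is 2.83 Å long (0.00). The point at 99% of that stretch is not the path's end: its energy stands 21.4 kcal/mol above the minimum at the product end of the path. The step as a whole has a reaction energy in electronic energy between the minima at the two ends of the path at B3LYP-D3(BJ)/def2-SVP in the gas phase that comes to 21.9 kcal/mol.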